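`F/[CH:6]=[CH:9]/[CH:3]=[CH2:8].C1CC1[CH:4]=[O:7]`

Bonds to make and break, by label, for my own reference. C8-C4 forms, tying the methylene end of the diene to the aldehyde carbon. C6-O7 forms, tying the fluorine-bearing end of the diene to the aldehyde oxygen. Nothing comes apart entirely: C9-C6 drops to a single bond, C8-C3 drops to a single bond, C4-O7 drops to a single bond, and C3-C9 rises to a double bond.

The diene is `F/[CH:6]=[CH:9]/[CH:3]=[CH2:8]`, an open chain of four carbons running C6, C9, C3, C8, with a double bond at each end of the chain. C6 carries the fluorine and one hydrogen, and its double bond is drawn trans. C9 and C3 carry one hydrogen each, and C8 is the terminal carbon with two hydrogens. The other molecule is the aldehyde `C1CC1[CH:4]=[O:7]`. C4 carries O7, one hydrogen and a cyclopropyl group, attached directly. O7 carries nothing else. None of the bonds of the cyclopropyl group is on my list of changes.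

The product is `F[C@H:6]1[CH:9]=[CH:3][CH2:8][C@H:4](C2CC2)[O:7]1`, a six-membered ring of one oxygen and five carbons. Going round it: O7, C6, C9, C3, C8, C4, and back to O7. The fluorine stays on C6, now a ring carbon bonded to O7 and C9. The cyclopropyl group stays on C4, now a ring carbon bonded to O7 and C8. The two substituted carbons therefore flank the ring oxygen, and each is a stereocentre as drawn. C8 is now the methylene of the ring, between C3 and C4. The one double bond of the ring lies between C3 and C9. Two molecules become one, and no atom is lost.

This reaction's class has a card, which rests on 36 reactions of our own computing; each is, as drawn, a hetero-Diels-Alder reaction of a diene with a heterodienophile, and has a path that joins its two ends; all of them are computed here along the path that takes the exo approach, and pair butadiene or a 1-substituted open-chain diene with an aliphatic aldehyde. Energies are electronic energies at ωB97M-V/def2-TZVP//B3LYP-D3(BJ)/def2-SVP in the gas phase; a barrier counts from the separated molecules. Eight of ten barriers of the card lie between 21.1 kcal/mol and 30.8 kcal/mol; the median is 27.4 kcal/mol. With each member left out in turn, the median of the others misses its barrier by 2.8 kcal/mol on the mean and comes within two kcal/mol for 50% of them. For this reaction the estimate, the median of the other members, is 27.5 kcal/mol. Its calculated barrier is 26.3 kcal/mol. That lies inside the span of the card's middle eight tenths. The estimate is 1.2 kcal/mol too high; this miss is smaller than the card's mean error, 2.8 kcal/mol. At the saddle point, for C8-C4 eight of ten of the card's reactions have 2.00 Å to 2.19 Å, the card estimates 2.08 Å, and the calculation gives 2.07 Å; for C6-O7 eight of ten of the card's reactions have 1.87 Å to 2.05 Å, the card estimates 1.97 Å, and the calculation gives 2.00 Å. By how far its bonds have changed, this is an early transition state.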